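Start with what the forecaster could see, and what it could not. It saw the drawn reactant `[H]/N=[CH:6]/[C:1](=C)/[N:7]=[CH:5]\[NH2:9]`, the two drawn products `[H]/[N:9]=[CH:5]/[N:7]=[C:1]=C` and `N=[CH2:6]`, and the list of bonds that change. It saw no energy, no length, no bond order. You are in the same position for the next few minutes, so read the structures with me.

What has to happen? H9 sits on N9 at one end of the chain. C6 hangs on C1 at the other end. The N9-H9 bond breaks, the C1-C6 bond breaks, and C6-H9 forms. Follow the atoms round: H9, N9, C5, N7, C1, C6. That is a ring of six reacting atoms at the transition state. Inside the ring the drawn double bonds move along by one place. N9-C5 rises to a double bond, C5-N7 drops to a single bond, and C1-N7 rises to a double bond. One molecule goes in and two come out, and one of the two carries C6 and H9.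

Now the forecast. The forecaster reasoned that the lone pair on N9 is conjugated through C5 to N7, so that loosening N9-H9 should be cheap. It thought that C6 could take up the hydrogen reasonably well, in the mistaken belief that the nitrogen next to it could take up the electron pair; in the drawn step that nitrogen keeps its double bond to C6, and the pair goes into the new C6-H9 bond. The forecaster judged that cyclic transfers of this kind should lie above simple proton shifts and below homolytic cleavage. With the help from the amidine end it expected the barrier to come in toward the gentler side of that range. As to geometry, the forecaster argued that C1-C6 would be the costly piece and that the products would lie above the reactant. The saddle point should then be displaced toward the products, with C1-C6 expected to be well stretched and N9-H9 expected to be already substantially loosened.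

That is the whole of the reasoning. Let us go to the optimised structures, lengths to begin with. How long is the bond to hydrogen at the start? The reactant minimum has an N9-H9 distance of 1.02 Å at the reactant end of the path. The saddle point shows an N9-H9 distance of 1.44 Å at the transition state, and the forecast of 1.32 Å for N9-H9 was 0.12 Å too short, which counts as a hit. The hydrogen has to arrive somewhere, and you find a C6-H9 distance of 1.28 Å, against a C6-H9 distance of 1.10 Å at the product end of the path.

And the carbon-carbon bond? It begins with a C1-C6 distance of 1.49 Å at the reactant end of the path. In the computed saddle point there is a C1-C6 distance of 2.05 Å at the transition state. On this length, the forecast of 2.15 Å for C1-C6 was 0.10 Å too long, which counts as a hit.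

Lengths tell you where the atoms are; bond orders tell you how much bonding is left. A word on definitions: by bond order is meant the Wiberg bond order in the IAO basis, by charge the IAO charge, at B3LYP-D3(BJ)/def2-SVP. For the two breaking bonds, the bond order of N9-H9 at the transition state, 0.33, and that of C1-C6, 0.36, are about the same. The new bond has a C6-H9 bond order of 0.53 at the transition state. What about the three bonds inside the chain? They stand at an N9-C5 bond order of 1.58, a C5-N7 bond order of 1.33 and a C1-N7 bond order of 1.51. How far along is each of the three forming and breaking bonds? You can take them one by one: N9-H9 has covered 65% of the way to its product bond order, and C1-C6 has covered 64% of the way to its product bond order. For the bond that forms, C6-H9 has covered 58% of the way to its product bond order. Averaged, the three forming and breaking bonds have made 62% of their change in bond order on average. The path has a single stage. Where on the path does that put the saddle point? The blind forecast that the transition state would be late holds: the transition state is late.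

The energy is left. The convention comes once, and you keep it in mind: the level is ωB97M-V/def2-TZVP//B3LYP-D3(BJ)/def2-SVP in the gas phase and the energies are given in electronic energy, unless something else is named; a barrier is counted from the minimum at the reactant end of the path. Between the ends of the path the calculation finds a 35.7 kcal/mol reaction energy in electronic energy between the minima at the two ends of the path at ωB97M-V/def2-TZVP//B3LYP-D3(BJ)/def2-SVP in the gas phase. How high is the climb to the six-atom ring? The computed profile has a barrier in electronic energy above the minimum at the reactant end of the path at ωB97M-V/def2-TZVP//B3LYP-D3(BJ)/def2-SVP in the gas phase that comes to 73.9 kcal/mol. Set against that number, the blind forecast of 42.0 kcal/mol for the barrier in electronic energy above the minimum at the reactant end of the path at ωB97M-V/def2-TZVP//B3LYP-D3(BJ)/def2-SVP in the gas phase was 31.9 kcal/mol too low.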